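How does the step `Br[C:9]([O:4][CH2:2][C:6]#[CH:3])=[CH2:5]>>Br[C:9](=[O:4])[CH2:5][CH:3]=[C:6]=[CH2:2]` run, bond by bond, and how high is its barrier?

Bromine sits on C9, and C9 also carries O4 and a double bond to the methylene carbon C5. O4 links C9 to the methylene carbon C2. C2 stands next to the alkyne carbon C6, and C6 is triple-bonded to the terminal carbon C3, which bears one hydrogen. As drawn, C5-C3 forms and O4-C2 breaks. C9-O4 rises to a double bond and C5-C9 drops to a single bond. C2-C6 rises to a double bond and C6-C3 goes from a triple to a double bond, which leaves an allene across C3, C6 and C2. At the transition state the reacting atoms C5, C9, O4, C2, C6 and C3 form a ring of six atoms.

As drawn, from left to right, this step is a propargyl Claisen-type [3,3]-sigmatropic rearrangement to an allene.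

The forecaster reasoned that making the new bond at a linear alkyne carbon would cost some energy. It reasoned that the bromine on C9 would draw electron density from C9 and would help loosen the carbon-oxygen bond. The forecaster judged the two effects together to arrive at a value for the barrier. The forecaster expected O4-C2 to stretch substantially before C5-C3 had formed much. It reasoned that the carbonyl forming at C9 would help this bond to break. The transition state should lie roughly midway between the two ends of the path. The whole motion should run in a single stage with no intermediate.

For the calculation, energies are given in electronic energy at B3LYP-D3(BJ)/def2-SVP in the gas phase, unless something else is named, and a barrier is counted from the minimum at the reactant end of the path. Throughout, the bond orders are of Wiberg's kind, in the IAO basis and the charges are IAO charges.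

Take C5-C3 and O4-C2 along the path: 4% into the stretch of the path in which the bonds change, the electronic energy at B3LYP-D3(BJ)/def2-SVP in the gas phase stands at 11.6 kcal/mol above the minimum at the reactant end of the path; C5-C3 is 2.68 Å long (bond order 0.05), O4-C2 is 1.49 Å long (0.85).

Where does the transition state lie? The transition state comes at 36% of the stretch of the path in which the bonds change. The blind forecast that the transition state would be central does not hold: judged by how far the bond changes have come at the transition state, 35% on average (under 40% early, over 60% late), the transition state is early; the per cent of the stretch says where it lies on the way, which is another measure.

How high is the barrier? The calculation gives a barrier in electronic energy above the minimum at the reactant end of the path at ωB97M-V/def2-TZVP//B3LYP-D3(BJ)/def2-SVP in the gas phase that comes to 24.7 kcal/mol, and beside it stands a barrier in electronic energy above the minimum at the reactant end of the path at B3LYP-D3(BJ)/def2-SVP in the gas phase that comes to 20.0 kcal/mol. The blind forecast of 29.0 kcal/mol for the barrier in electronic energy above the minimum at the reactant end of the path at B3LYP-D3(BJ)/def2-SVP in the gas phase was 9.0 kcal/mol too high.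

Do the two drawn bond changes run together or one after the other? O4-C2 reaches half of its change at 41% of the stretch of the path in which the bonds change, and C5-C3 reaches half of its change at 53% of that stretch. On the sequence, the blind forecast that O4-C2 would change before C5-C3 along the path has the numbers leaning its way: they put O4-C2 ahead, though not by enough on every measure for a firm call. As for the profile, the forecast that the path would run in one stage holds: the path runs in one stage.

Next come C5-C3 and O4-C2 again: 51% into the stretch of the path in which the bonds change, the electronic energy at B3LYP-D3(BJ)/def2-SVP in the gas phase stands at 16.5 kcal/mol above the minimum at the reactant end of the path; C5-C3 is 2.16 Å long (bond order 0.47), O4-C2 is 1.95 Å long (0.32).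

At 51% of that stretch the path is not yet at its end: the energy there lies 52.6 kcal/mol above the minimum at the product end of the path. The step has a -36.1 kcal/mol reaction energy in electronic energy between the minima at the two ends of the path at B3LYP-D3(BJ)/def2-SVP in the gas phase.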